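`c1ccc([N+:1](=[CH2:8])[O-:2])cc1.C[CH:9]=[CH2:4]>>C[C@@H:9]1[CH2:8][N:1](c2ccccc2)[O:2][CH2:4]1`

`c1ccc([N+:1](=[CH2:8])[O-:2])cc1.O=[N+]([O-])[CH:9]=[CH2:4]>>O=[N+]([O-])[C@H:9]1[CH2:8][N:1](c2ccccc2)[O:2][CH2:4]1`

Each of the two reactions drawn here, read from left to right, is a 1,3-dipolar cycloaddition of a nitrone to an alkene.

The single change between the two structures is the group on C9: the methyl member carries a methyl group there, the nitro member a nitro group. Both members start from one nitrone, in which N1 bears a phenyl group and a formal positive charge, is bonded to O2, which has the formal negative charge, and is double-bonded to the methylene carbon C8. The partner in the methyl member is propene, that in the nitro member nitroethene; in each, C9 is double-bonded to the terminal methylene carbon C4. In both members two bonds form, C8-C9 and O2-C4, and the drawing marks no bond as broken outright. C8-N1 drops to a single bond, and C9-C4 drops to a single bond. The group that differs sits directly on C9, an atom of the new bond C8-C9. Each product is a saturated five-membered ring, an isoxazolidine, running N1, O2, C4, C9, C8 and back to N1, with the phenyl group on N1 and the methyl or nitro group on C9. The transition state of each member has the reacting atoms in a ring of five atoms and is endo, the reference group being the methyl group in the methyl member and the nitro group in the nitro member.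

All barriers here are electronic energies in the gas phase; the geometries come from B3LYP-D3(BJ)/def2-SVP for both levels; the zero of both barriers is the separated molecules; gaps of 1.0 kcal/mol or less are left uncalled.

At M06-2X/def2-TZVP the calculation gives 11.7 kcal/mol for the methyl member and 2.7 kcal/mol for the nitro member; the nitro member's is the lower by 9.0 kcal/mol.

At ωB97M-V/def2-TZVP, the methyl member has a barrier of 11.3 kcal/mol and the nitro member one of 2.7 kcal/mol; the nitro member's is the lower by 8.6 kcal/mol.

The methyl member's barrier moves by -0.4 kcal/mol from M06-2X/def2-TZVP to ωB97M-V/def2-TZVP, the nitro member's by 0.0 kcal/mol: the gap (the nitro member's barrier less the methyl member's) goes from -9.0 kcal/mol to -8.6 kcal/mol and so moves by 0.4 kcal/mol.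

Among 357 counted pairs that 451 reactions of the class form, 0.7 kcal/mol is the median size of a barrier's move and 0.2 kcal/mol that of a gap's; eight of ten gaps move by 0.4 kcal/mol or less; where the gap is called at M06-2X/def2-TZVP, in 239 pairs, the order holds at ωB97M-V/def2-TZVP in 228, turns in none and is too close to call in 11; this pair is one of those counted.

Turning to a further pair of the class, the estimate of the gap at ωB97M-V/def2-TZVP is the gap at M06-2X/def2-TZVP, to within 0.4 kcal/mol in eight cases of ten; against a gap's 0.2 kcal/mol, a barrier's own median move is 0.7 kcal/mol: twice as much or more; these numbers leave aside how near either level comes to the truth.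

This pair's own move of the gap, 0.4 kcal/mol, lies within the 0.4 kcal/mol that covers eight cases of ten; the pair's order holds: the nitro member has the lower barrier at M06-2X/def2-TZVP and at ωB97M-V/def2-TZVP.

How often such an estimate holds was counted on some computed cases of the class; for further cases it may hold less often.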